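Student: In `O=C1C[NH:7][CH:9]1[N:6]=[C:4]=O>>O=C1C[NH:7][C:4](=O)[N:6]=[CH:9]1`, how does the small ring turn into the larger one, and what does that cost?

Begin with the bonds that have to be made and broken. N7-C4 forms, and N7-C9 breaks. The reactant `O=C1C[NH:7][CH:9]1[N:6]=[C:4]=O` is a four-membered ring that holds a ketone carbon, a methylene group, the amine nitrogen N7 and the carbon C9. On C9 hangs an isocyanate group, joined through N6, with C4 as its middle atom. In the product `O=C1C[NH:7][C:4](=O)[N:6]=[CH:9]1` the ring has six members. N7 has let go of C9 and now holds C4, so the atoms N6 and C4 have been taken into the ring between C9 and N7. Two further bonds go along with this in the drawing. C4-N6 drops to a single bond, and C9-N6 rises to a double bond. The oxygen on C4 stays where it is, as does the ketone.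

The reacting atoms are N7, C4, N6 and C9, and at the saddle point they form a ring of four atoms. N7 is the atom that migrates, from one end of the three-atom chain to the other.

That leaves several things open. How high is the barrier? Where on the path does the transition state lie? How do the bond that is made and the bond that is given up stand at each point along the way?

Two conventions are needed for the walk along the path. For the energies, barriers are counted from the minimum at the reactant end of the path; unless something else is named they are given in electronic energy, in the gas phase, at B3LYP-D3(BJ)/def2-SVP. For the bonds, the bond orders are of Wiberg's kind, in the IAO basis.

Now start at the reactant end and watch N7, which sits between its old partner C9 and its new partner C4. The thing to look at is the distance to each of them, and what the molecule has paid by then: at 23% of the stretch of the path in which the bonds change the electronic energy at B3LYP-D3(BJ)/def2-SVP in the gas phase is 28.1 kcal/mol above the minimum at the reactant end of the path, with N7-C4 at 1.79 Å (bond order 0.44), N7-C9 at 1.53 Å (0.91).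

Next, look for the point where each of the two bonds at N7 passes the middle of its change. In the calculation, N7-C4 reaches half of its change at 34% of the stretch of the path in which the bonds change. For the other bond, N7-C9 reaches half of its change at 51% of that stretch.

Where is the top of the path? Here the transition state lies at 49% of that stretch, and judged by how far the bond changes have come, the transition state is central. As for the shape of the whole profile, the path runs in one stage.

Beyond the top, look at N7 again and ask what remains of its tie to C9, and what length its bond to C4 has reached. The computed path shows that at 77% of the stretch of the path in which the bonds change the electronic energy at B3LYP-D3(BJ)/def2-SVP in the gas phase is 18.0 kcal/mol above the minimum at the reactant end of the path, with N7-C4 at 1.47 Å (bond order 0.95), N7-C9 at 2.25 Å (0.05).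

That leaves your question about the cost. The saddle point corresponds to a barrier in electronic energy above the minimum at the reactant end of the path at B3LYP-D3(BJ)/def2-SVP in the gas phase that comes to 39.9 kcal/mol. A second calculation of the energy on the same geometries yields a barrier in electronic energy above the minimum at the reactant end of the path at ωB97M-V/def2-TZVP//B3LYP-D3(BJ)/def2-SVP in the gas phase that comes to 38.5 kcal/mol.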